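Question: follow the ring closure of `C/C(N)=C(C)\C=N/N` to `CC1=CN(N)[C@@]1(C)N` along its computed path and say where the transition state lies and how high the barrier is.

At the reactant end the molecule is an open chain, written with labels as `C[C:1](/[CH:7]=[N:8]\N)=[C:6](/C)N`. C6 carries a methyl group and an amino group and is joined to C1 by a double bond. C1 carries a methyl group of its own and is joined by a single bond to C7. C7 bears one hydrogen and is joined by a double bond to N8, and N8 carries the terminal amino group. The chain of reacting atoms thus runs C6, C1, C7, N8, and its two ends share no bond.

The product, `C[C:1]1=[CH:7][N:8](N)[C@@:6]1(C)N`, is a ring of four atoms. One bond forms, C6-N8. Within the chain the drawn bonds shift along: C6-C1 drops to a single bond, C1-C7 rises to a double bond, and C7-N8 drops to a single bond. C6 ends with four single bonds: to its methyl group, its amino group, C1 and N8. At the transition state the reacting atoms form a ring of four atoms as well.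

Three things are open. How does the distance between the two chain ends develop along the path? Where on the path does the energy reach its top? How high is that top?

Two conventions come before any number. For the bonding, charges are IAO charges and bond orders are Wiberg bond orders in the IAO basis. For the energies, energies are given in electronic energy at B3LYP-D3(BJ)/def2-SVP in the gas phase, unless something else is named, and a barrier is counted from the minimum at the reactant end of the path.

The quantity to watch on the way up is the gap between C6 and N8, with the bond order that goes with it. The calculation finds that at 25% of the stretch of the path in which the bonds change the electronic energy at B3LYP-D3(BJ)/def2-SVP in the gas phase is 45.2 kcal/mol above the minimum at the reactant end of the path, with C6-N8 at 2.58 Å (bond order 0.14).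

Does the path pause anywhere in a minimum between the two ends? According to the computed profile, the path runs in one stage.

Where does the top lie? On this profile the transition state comes at 51% of the stretch of the path in which the bonds change. By the bond changes themselves, judged by how far the bond changes have come, the transition state is early. For the new bond taken alone, C6-N8 reaches half of its change at 60% of the stretch of the path in which the bonds change.

Beyond the top, the thing to look at is again the C6-N8 contact, now on the product side of the path. There, at 74% of the stretch of the path in which the bonds change the electronic energy at B3LYP-D3(BJ)/def2-SVP in the gas phase is 46.6 kcal/mol above the minimum at the reactant end of the path, with C6-N8 at 2.02 Å (bond order 0.60).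

What remains is the height of the top. The ring closure has a 52.7 kcal/mol barrier in electronic energy above the minimum at the reactant end of the path at B3LYP-D3(BJ)/def2-SVP in the gas phase. An energy evaluation on the same geometries yields a 53.0 kcal/mol barrier in electronic energy above the minimum at the reactant end of the path at ωB97M-V/def2-TZVP//B3LYP-D3(BJ)/def2-SVP in the gas phase.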